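`C[B:3](C)[C@@H:5]1[CH:8]=[CH:6][C:1](c2ccoc2)=[CH:7]1`

Who sits where, for a start. The dimethylboryl group hangs on C5, the one saturated carbon of a five-membered ring. C5 has two ring neighbours, C8 and C7. C8 carries a double bond to C6, C7 carries a double bond to C1, and C1 holds the furyl ring. So the boron has an alkene carbon on either side, and C1 lies two bonds from C5 by way of C7.

The reaction as drawn: `C[B:3](C)[C@@H:5]1[CH:8]=[CH:6][C:1](c2ccoc2)=[CH:7]1>>C[B:3](C)[C@H:8]1[CH:5]=[CH:7][C:1](c2ccoc2)=[CH:6]1`.

As drawn, from left to right, this step is a [1,5]-sigmatropic shift of a boryl group around a cyclopentadiene ring.

The two sides of this step are mirror images of one molecule, which a drawing without stereo marks does not show: the step is degenerate.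

Atom by atom: B3-C5 breaks and B3-C8 forms. C8-C6 drops to a single bond, C1-C7 drops to a single bond, C5-C7 rises to a double bond and C6-C1 rises to a double bond. C8 ends up as the saturated carbon, now bearing the boron.

What should that cost? The forecaster reasoned that the empty p orbital on boron could bridge C5 and C8 in a three-centre arrangement. It thought the ring would carry a negative charge delocalised over five atoms, with no badly unstabilised intermediate on the way. It judged that the furyl group on C1 should be neutral to mildly helpful and that boron with its two methyl groups should be a reasonably good acceptor. The forecaster expected a low barrier. The forecaster reasoned that the furyl group would occupy the same remote diene position on both sides. It concluded that the two sides should differ only in the sense of the stereocentre. The forecaster expected a thermoneutral step.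

The level is ωB97M-V/def2-TZVP//B3LYP-D3(BJ)/def2-SVP in the gas phase and the energies are given in electronic energy, unless something else is named; a barrier is counted from the reactant at its lowest located minimum.

The calculation has a barrier in electronic energy above the reactant at its lowest located minimum at ωB97M-V/def2-TZVP//B3LYP-D3(BJ)/def2-SVP in the gas phase that comes to 4.8 kcal/mol. On the height of this climb, the blind forecast of 11.0 kcal/mol for the barrier in electronic energy above the reactant at its lowest located minimum at ωB97M-V/def2-TZVP//B3LYP-D3(BJ)/def2-SVP in the gas phase was 6.2 kcal/mol too high.

Now the other kinds of energy, one at a time. Next comes a barrier in electronic energy with zero-point energy above the reactant at its lowest located minimum at ωB97M-V/def2-TZVP//B3LYP-D3(BJ)/def2-SVP in the gas phase that comes to 4.5 kcal/mol. Enthalpy then gives a barrier in enthalpy above the reactant at its lowest located minimum at ωB97M-V/def2-TZVP//B3LYP-D3(BJ)/def2-SVP in the gas phase that comes to 4.1 kcal/mol. Free energy brings a barrier in free energy (harmonic, 1 atm) above the reactant at its lowest located minimum at ωB97M-V/def2-TZVP//B3LYP-D3(BJ)/def2-SVP in the gas phase that comes to 5.5 kcal/mol. Treating the low modes after Grimme gives a barrier in free energy (low modes after Grimme, 1 atm) above the reactant at its lowest located minimum at ωB97M-V/def2-TZVP//B3LYP-D3(BJ)/def2-SVP in the gas phase that comes to 5.2 kcal/mol.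

The standard state of a free energy for a dissolved species is the reference concentration at which each species is counted, a set molarity, where a gas is referred to a set pressure. The molar reference gives a barrier in free energy (harmonic, 1 M) above the reactant at its lowest located minimum at ωB97M-V/def2-TZVP//B3LYP-D3(BJ)/def2-SVP in the gas phase that comes to 5.5 kcal/mol. Grimme's low modes on that reference give a barrier in free energy (low modes after Grimme, 1 M) above the reactant at its lowest located minimum at ωB97M-V/def2-TZVP//B3LYP-D3(BJ)/def2-SVP in the gas phase that comes to 5.2 kcal/mol.

Turning to the level of theory, the barrier in electronic energy above the reactant at its lowest located minimum in the gas phase, always with the saddle point and the minima on both sides as optimised at B3LYP-D3(BJ)/def2-SVP, comes to 5.3 kcal/mol at B3LYP-D3(BJ)/def2-SVP, 3.2 kcal/mol at M06-2X/6-31G(d), 3.5 kcal/mol at PBE0-D3(BJ)/def2-TZVP, 5.3 kcal/mol at ωB97X-D/def2-TZVP and 4.8 kcal/mol at ωB97M-V/def2-TZVP. Taking the shifts in turn, going from B3LYP-D3(BJ)/def2-SVP to M06-2X/6-31G(d)//B3LYP-D3(BJ)/def2-SVP, in electronic energy in the gas phase, lowers the barrier, counted from the reactant at its lowest located minimum, by 2.1 kcal/mol. Next, going from B3LYP-D3(BJ)/def2-SVP to PBE0-D3(BJ)/def2-TZVP//B3LYP-D3(BJ)/def2-SVP, in electronic energy in the gas phase, lowers the barrier, counted from the reactant at its lowest located minimum, by 1.8 kcal/mol. Then, going from B3LYP-D3(BJ)/def2-SVP to ωB97X-D/def2-TZVP//B3LYP-D3(BJ)/def2-SVP, in electronic energy in the gas phase, moves the barrier, counted from the reactant at its lowest located minimum, by 0.0 kcal/mol, which counts as about the same.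

Solvent comes at the end of the list, and going from the gas phase to a conductor-like polarizable continuum model of acetonitrile at B3LYP-D3(BJ)/def2-SVP, in electronic energy, moves the barrier, counted from the reactant at its lowest located minimum, by 0.0 kcal/mol, which counts as about the same. In the second case, going from the gas phase to the SMD (solvation model based on density) continuum model of acetonitrile at B3LYP-D3(BJ)/def2-SVP, in electronic energy, moves the barrier, counted from the reactant at its lowest located minimum, by 0.0 kcal/mol, which counts as about the same. In the third, going from the gas phase to a conductor-like polarizable continuum model of toluene at B3LYP-D3(BJ)/def2-SVP, in electronic energy, moves the barrier, counted from the reactant at its lowest located minimum, by 0.0 kcal/mol, which counts as about the same. In the fourth, going from the gas phase to the SMD (solvation model based on density) continuum model of toluene at B3LYP-D3(BJ)/def2-SVP, in electronic energy, moves the barrier, counted from the reactant at its lowest located minimum, by 0.0 kcal/mol, which counts as about the same.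

Where does the step lead? The path has a reaction energy of 0.7 kcal/mol in electronic energy between the minima at the two ends of the path at ωB97M-V/def2-TZVP//B3LYP-D3(BJ)/def2-SVP in the gas phase. The same path shows a reaction energy of 0.7 kcal/mol in electronic energy between the minima at the two ends of the path at B3LYP-D3(BJ)/def2-SVP in the gas phase. The step has a reaction energy of 0.0 kcal/mol in electronic energy between the separate, relaxed molecules of the two sides at ωB97M-V/def2-TZVP//B3LYP-D3(BJ)/def2-SVP in the gas phase.

The blind forecast of 0.0 kcal/mol for the reaction energy in electronic energy between the separate, relaxed molecules of the two sides at ωB97M-V/def2-TZVP//B3LYP-D3(BJ)/def2-SVP in the gas phase was exactly right, which counts as a hit.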